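Look at the groups in this reaction: `FC(F)(F)[c:3]1[n:8][n:9][n:1](-c2ccoc2)[n:2]1>>FC(F)(F)[C:3]#[N+:2][N-:1]c1ccoc1.[N:8]#[N:9]`. What sits on the reacting atoms? C3 bears a trifluoromethyl group, joined through that group's carbon, and N1 bears a furan ring, joined through a ring carbon that has no bond to the ring oxygen. N2 lies between C3 and N1 and bears no group of its own, and neither N8 nor N9 bears one. The reactant, `FC(F)(F)[c:3]1[n:8][n:9][n:1](-c2ccoc2)[n:2]1`, is a five-membered ring of one carbon and four nitrogens, and going round it you meet C3, N8, N9, N1 and N2.

The step drawn here, read from left to right, is a loss of dinitrogen from a 2,5-disubstituted tetrazole to a nitrile imine.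

Which bonds of the ring are lost? Two ring bonds break: C3-N8 breaks, and N1-N9 breaks. What does each atom keep? C3 has N2 as its one remaining ring neighbour, and N1 has N2 and the furan carbon. The ring is cut at two places, so two molecules leave the step. The pair N8 and N9 departs as `[N:8]#[N:9]`, in which N9-N8 is a triple bond. The other product is the open chain `FC(F)(F)[C:3]#[N+:2][N-:1]c1ccoc1`. What is new in it? C3-N2 is drawn there as a triple bond, N2 has a formal positive charge, and N1 has a formal negative charge and the furan ring. The trifluoromethyl group is still on C3. As drawn, N2-N1 is a single bond between the two charged atoms. And the furan ring itself? None of its bonds is among those that change.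

Geometries from B3LYP-D3(BJ)/def2-SVP; on them electronic energies in the gas phase, barriers from the reactant at its lowest located minimum.

39.4 kcal/mol at B3LYP/def2-SVP, 39.6 kcal/mol at B3LYP-D3(BJ)/def2-SVP: this step's barrier moves by +0.2 kcal/mol between the two.

For that change the class's median is 0.0 kcal/mol over 125 steps computed alike; eight of ten lie between -0.5 kcal/mol and +0.2 kcal/mol; this step lies at the upper edge of that span.

A small median move, 0.0 kcal/mol: on a next step of this class computed alike allow for 0.5 kcal/mol around the barrier at B3LYP/def2-SVP with the median added: so near the sum came to the barrier at B3LYP-D3(BJ)/def2-SVP in eight of ten or more of these steps.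

For this step the sum is 39.4 kcal/mol and the barrier at B3LYP-D3(BJ)/def2-SVP 39.6 kcal/mol: 0.2 kcal/mol apart, within the allowance.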